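`C=[C:2](N)[CH2:8][CH:6](N)[CH:3](C)[OH:1]`

The forecaster pictured H1 passing from O1 to C2 inside a closed loop of the reacting atoms. The structure to start from is `C=[C:2](N)[CH2:8][CH:6](N)[CH:3](C)[OH:1]`. Read off the drawing, O1 carries H1 and sits on C3, C3 is bonded to C6, C6 to C8, and C8 to C2. The drawn products are `C[CH:3]=[O:1]` and two molecules of `C=CN`. To get there, O1-H1 breaks, C3-C6 breaks, C8-C2 breaks, and C2-H1 forms.

What would such a step cost? The forecaster reasoned that moving a hydrogen from oxygen to a carbon of a double bond is demanding. It thought that the amino group on C2 would help that carbon to take up the hydrogen (probably a mistake, since an enamine's nitrogen makes the far, terminal carbon the nucleophilic one), and that the amino group on C6 would steady the emerging double bond. Even so, the forecaster expected a great cost from breaking two carbon-carbon bonds at once. It guessed the barrier from that balance.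

Where would the saddle point lie? The forecaster argued that three bonds must loosen jointly and that the products should differ only slightly from the reactant in energy. It therefore expected a central transition state. Both carbon-carbon bonds should be stretched by a like amount there, and C3-C6 was expected to be the longer one, since the forecaster thought that carbonyl formation would run in front.

What must be known to begin with is the geometry. In the optimised reactant the calculation finds C3-C6 measuring 1.55 Å at the reactant end of the path and C8-C2 measuring 1.52 Å. At the saddle point the reacting atoms form a ring of six atoms. How long is the bond next to the oxygen-bearing carbon there? The structure has C3-C6 measuring 1.85 Å at the transition state. The forecast of 2.15 Å for C3-C6 was 0.30 Å too long. And the bond to the hydrogen-accepting carbon? It comes out as C8-C2 measuring 2.22 Å. On this second distance, the forecast of 2.10 Å for C8-C2 was 0.12 Å too short, which counts as a hit. The guess that C3-C6 would be the longer bond does not hold, however, and the two bonds are stretched less evenly than forecast.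

Lengths alone leave open how much bonding remains. A convention is needed here: bond orders are Wiberg bond orders in the IAO basis and charges are IAO charges, at B3LYP-D3(BJ)/def2-SVP. For the hydrogen, O1-H1 stands at 72% of its change in bond order at the transition state, and C2-H1 stands at 70% of its change in bond order. For the carbon skeleton, C8-C2 stands at 68% of its change in bond order, while C3-C6 stands at 39% of its change in bond order. Over the whole ring, on average the four forming and breaking bonds stand at 62% of their change in bond order. As to the place of the saddle point along the path, the blind forecast that the transition state would be central does not hold: this is a late transition state.

How high is the climb? The convention for energies comes first: what follows is electronic energy at ωB97M-V/def2-TZVP on geometries from B3LYP-D3(BJ)/def2-SVP in the gas phase wherever nothing else is named, with each barrier counted from the minimum at the reactant end of the path. The products end is reached with a reaction energy of 26.4 kcal/mol in electronic energy between the minima at the two ends of the path at ωB97M-V/def2-TZVP//B3LYP-D3(BJ)/def2-SVP in the gas phase. At this level, the products lie further above the reactant than the forecaster expected. The step itself carries a 96.1 kcal/mol barrier in electronic energy above the minimum at the reactant end of the path at ωB97M-V/def2-TZVP//B3LYP-D3(BJ)/def2-SVP in the gas phase. The blind forecast of 50.0 kcal/mol for the barrier in electronic energy above the minimum at the reactant end of the path at ωB97M-V/def2-TZVP//B3LYP-D3(BJ)/def2-SVP in the gas phase was 46.1 kcal/mol too low.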